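The methyl member: `C[C:3]#[N+:7][CH2-:6].C[C:1]#[C:4]c1cccnc1>>C[C:3]1=[N:7][CH2:6][C:1](C)=[C:4]1c1cccnc1`

The hydrogen member: `[CH:3]#[N+:7][CH2-:6].C[C:1]#[C:4]c1cccnc1>>C[C:1]1=[C:4](c2cccnc2)[CH:3]=[N:7][CH2:6]1`

Taken from left to right as drawn, each of the two reactions is a 1,3-dipolar cycloaddition of a nitrile ylide to an alkyne.

Both reactions start from the same alkyne, whose triple bond C4-C1 carries a methyl group on C1 and a pyridine ring on C4. Beside it on each left-hand side stands a nitrile ylide, a chain that runs from C3 through N7 to the methylene end C6. N7 bears a formal positive charge, C6 a formal negative charge, and a triple bond joins C3 to N7.

On each right-hand side stands one molecule, with a new five-membered ring that holds one nitrogen and carries no formal charges. Two bonds form in both members and close that ring: C3-C4 and C6-C1. The triple bond C4-C1 is a double bond on the right-hand side, and the carbon-nitrogen triple bond of the ylide is a double bond there too. No link between two atoms is gone as drawn.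

The one change between the members is the group on C3: the methyl member has a methyl group there, the hydrogen member a hydrogen atom. C3 is itself an atom whose bonds change, and the group sits directly on it on each side: at the end of the ylide chain on the left, and on the ring carbon between N7 and C4 on the right.

The same structures, those optimised at B3LYP-D3(BJ)/def2-SVP, are used at both levels; what is compared throughout is the electronic reaction energy in the gas phase; for both members the reaction energy is taken between the separate, relaxed molecules of the two sides, right-hand side less left-hand side; a difference of 1.0 kcal/mol or less is too close to call; above that, the lower reaction energy is the more negative or less positive one.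

At B3LYP-D3(BJ)/def2-SVP the methyl member shows a reaction energy of -89.9 kcal/mol, the hydrogen member one of -89.1 kcal/mol: too close to call, the difference being 0.8 kcal/mol.

The methyl member has a reaction energy of -94.9 kcal/mol at ωB97M-V/def2-TZVP, the hydrogen member one of -93.1 kcal/mol: a difference of 1.8 kcal/mol, and the methyl member lies lower.

On paper, the hydrogen member's reaction forwards and the methyl member's backwards add up to an exchange, whose energy is the hydrogen member's reaction energy less the methyl member's.

As the level changes, the methyl member's reaction energy shifts by -5.0 kcal/mol, the hydrogen member's by -4.0 kcal/mol; the difference reads +0.8 kcal/mol at B3LYP-D3(BJ)/def2-SVP and +1.8 kcal/mol at ωB97M-V/def2-TZVP and so changes by 1.0 kcal/mol.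

From 187 reactions of this class 175 pairs were formed and counted: 0.3 kcal/mol is the median size of a difference's change, 2.7 kcal/mol that of a reaction energy's shift; in eight pairs out of ten the change is 0.8 kcal/mol or less; 99 pairs can be ranked at B3LYP-D3(BJ)/def2-SVP, and at ωB97M-V/def2-TZVP the ranking is unchanged in 86, reversed in none and lost, as too close, in 13; the pairs counted for the class include this pair.

Looking ahead to the next pair of this class, the difference at B3LYP-D3(BJ)/def2-SVP is kept as the estimate at ωB97M-V/def2-TZVP, with 0.8 kcal/mol either way covering eight cases out of ten; the ranking is kept in 86 of 99 ranked pairs; for a single reaction energy the median shift is 2.7 kcal/mol: at least twice a difference's 0.3 kcal/mol; the 0.8 kcal/mol reflects how the differences scatter, not how accurate either level is.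

The rule, applied to this pair, misses by 1.0 kcal/mol, outside the 0.8 kcal/mol allowed; no ranking can be given at B3LYP-D3(BJ)/def2-SVP; at ωB97M-V/def2-TZVP the methyl member is the lower.

How often such an estimate holds was counted on some computed cases of the class; for further cases it may hold less often.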